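How far along its path does the saddle point of this step lie, and does it go with its class: `C[C:5](C)=[S+:4][O-:9].O=[N+]([O-])c1ccc([C:1]#[CH:3])cc1>>C[C:5]1(C)[S:4][O:9][CH:3]=[C:1]1c1ccc([N+](=O)[O-])cc1`?

Two bonds have to be made, C5-C1 and O9-C3, and no bond breaks as drawn. Alongside them, C5-S4 drops to a single bond, and C1-C3 goes from a triple bond to a double bond. S4-O9 is a single bond in both drawings.

Now read the two partners, one at a time. The one is `C[C:5](C)=[S+:4][O-:9]`. Its sulfur S4 carries a formal plus charge, is double-bonded to C5 and singly bonded to O9, and O9 carries a formal minus charge. Besides S4, C5 bears two methyl groups and nothing else. The other partner is `O=[N+]([O-])c1ccc([C:1]#[CH:3])cc1`. C3 is the terminal carbon of the alkyne and bears a hydrogen. C1 bears a benzene ring, and that ring holds a nitro group in the para position to the alkyne.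

As drawn, from left to right, this step is a 1,3-dipolar cycloaddition of a sulfine (a thiocarbonyl oxide) to an alkyne.

Three atoms of the sulfine take part, C5, S4 and O9, and two atoms of the alkyne, C1 and C3. The two ends of the one unit meet the two ends of the other: the carbon end C5 goes to C1, which bears the aryl group, and the oxygen end O9 goes to C3, which bears the hydrogen.

The product is `C[C:5]1(C)[S:4][O:9][CH:3]=[C:1]1c1ccc([N+](=O)[O-])cc1`. It has a five-membered ring, and going round it we pass C5, S4, O9, C3 and C1. The formal charges on S4 and O9 are gone. C5 now has four single bonds, to its two methyl groups, to S4 and to C1. C3 bears O9, its hydrogen and the double bond to C1, and C1 still bears the aryl group with its nitro group, which is the same in both drawings.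

At the saddle point, the reacting atoms form a ring of five atoms.

Counted from the complex of the two partners, the energies are electronic, at B3LYP-D3(BJ)/def2-SVP in the gas phase; how far a bond has come is measured by the share made of its change in Wiberg bond order from end to end of the path.

The step has a barrier of 19.0 kcal/mol and a reaction energy of -48.7 kcal/mol.

At the saddle point C5-C1 measures 2.65 Å (bond order 0.19) and O9-C3 measures 1.80 Å (bond order 0.50).

There the two forming bonds have come 32% of their way on the mean; in its class, 405 steps computed alike, the median is 30% and eight of ten lie between 28% and 31%: this step lies at the upper edge of that span, within a point of its end.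

Up to a reaction energy of -57.5 kcal/mol, their median, these steps make up the more downhill half, with saddle points at a median of 29%; the other half at 30%: within a point of each other: in this class the two halves do not part; this step is of the less downhill half.

Taken class by class, 87 classes computed alike: the classes' saddle points lie at a median of 27% in the third with the most downhill median reaction energies (-107.9 kcal/mol to -31.5 kcal/mol), 39% in the middle third, 51% in the third at the uphill end (-9.5 kcal/mol to +39.7 kcal/mol); this step's class, at -57.5 kcal/mol, belongs to the first third; for related steps textbooks know this direction, the more downhill the earlier the saddle point, as the Hammond postulate.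

A next step of this step's class has 2 points to allow for around the class's median: eight of ten or more of its steps keep within that. The def2-SVP basis is too small for the bonds of oxidised sulfur. With the geometries unchanged, a better level, ωB97M-V/def2-TZVP, gives this step a barrier of 29.2 kcal/mol and a reaction energy of -39.5 kcal/mol. At ωB97M-V/def2-TZVP the median reaction energy for this step's class would be about -50 kcal/mol in place of -57.5 kcal/mol.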